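Here is the reaction: `CC[C:1]1=[C:3](C(F)(F)F)[C@H:6]2CC[C@@H:7]1[C:2]2=[O:9]>>CC[C:1]1=[CH:7]CC[CH:6]=[C:3]1C(F)(F)F.[C-:2]#[O+:9]`. Do C6-C2 and C7-C2 both have to break, and which bonds have to be made?

The step drawn here, read from left to right, is a cheletropic loss of carbon monoxide from a cyclic ketone to a diene. C6-C2 and C7-C2 both break, and C2 ends up bonded to O9 alone. No two atoms that are unbonded on the left become bonded on the right. The left side is a bridged bicyclic ketone: a six-membered carbocycle spanned by a one-carbon carbonyl bridge, with one double bond in the ring. In that molecule C2 is the carbonyl carbon, and its two neighbours are the ring carbons C6 and C7, each of which carries one hydrogen and a methylene group. C6 is also bonded to C3, which bears the trifluoromethyl group, and C7 to C1, which bears the ethyl group; C1 and C3 share the ring double bond. On the right stand two separate molecules. One is a cyclohexadiene, in which C6-C3 rises to a double bond, C1-C7 rises to a double bond and C3-C1 drops to a single bond. The other is carbon monoxide, in which C2-O9 rises to a triple bond, with a formal negative charge on C2 and a formal positive charge on O9.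

The energies are electronic, in the gas phase; by reaction energy is meant the difference between the separate, relaxed molecules of the two sides; both levels are run on one set of geometries, from B3LYP-D3(BJ)/def2-SVP. This step's reaction energy is 11.7 kcal/mol at B3LYP-D3(BJ)/def2-SVP and 8.4 kcal/mol at ωB97M-V/def2-TZVP: a shift of -3.3 kcal/mol. For this class (454 counted steps), the median shift is -4.6 kcal/mol and eight of ten fall between -6.5 kcal/mol and -3.4 kcal/mol; this step is among those counted and lies over that span. With a further step of this class in hand, take 4.6 kcal/mol off its reaction energy at B3LYP-D3(BJ)/def2-SVP to estimate the one at ωB97M-V/def2-TZVP, usually to within 1.9 kcal/mol, that span's farthest reach from its median; the margin tells how well the one level can stand in for the other in this class, not how accurate either is. This step by the rule: 11.7 kcal/mol less 4.6 kcal/mol comes to 7.1 kcal/mol, against 8.4 kcal/mol at ωB97M-V/def2-TZVP, 1.3 kcal/mol away, inside the margin; a step beyond the span's end nearer the median can still lie inside the margin, which is the span's longer side.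

How often such an estimate holds was counted on some computed cases of the class; for further cases it may hold less often.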